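The reactant `C[C:5](=O)[C:8](O)(O)[CH:2](C)C` has a chain of three reacting carbons: C5 carries a methyl group and a carbonyl oxygen, C8 carries two hydroxyl groups, and C2 carries two methyl groups and H2. The step as drawn is `C[C:5](=O)[C:8](O)(O)[CH:2](C)C>>C[C:2](C)=[C:8](O)O.C[CH:5]=O`. In this step a carbon-hydrogen bond forms, a carbon-carbon bond breaks, a carbon-hydrogen bond breaks and a carbon-carbon single bond becomes a double bond; the steps of its class, steps that start from one molecule, taken from two public data sets and computed anew, all share this pattern of bonds between the same elements. Membership goes by the changing bonds and by which of them share an atom, not by what else the molecule bears; the largest member has 10 non-hydrogen atoms.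

C8 stands between the other two carbons and has four single bonds: to C5, to C2 and to the two hydroxyl oxygens. C5 is the carbonyl carbon of an acetyl group. H2 is the sole hydrogen on C2, and the path along the drawn bonds from H2 to C5 runs through C2 and C8. In this step C2-H2 breaks, C5-H2 forms, C8-C5 breaks and C8-C2 rises to a double bond, and one molecule gives two. At the saddle point the reacting atoms form a ring of four atoms. The products are `C[CH:5]=O`, acetaldehyde, where C5 now bears the former H2 beside its methyl group and oxygen, and `C[C:2](C)=[C:8](O)O`, where C2 bears two methyl groups and C8 two hydroxyl groups across the new double bond.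

Gas phase, electronic energies, barriers from the minimum at the reactant end of the path; the geometries come from B3LYP-D3(BJ)/def2-SVP. This step's barrier is 66.4 kcal/mol at B3LYP-D3(BJ)/def2-SVP and 70.6 kcal/mol at ωB97M-V/def2-TZVP: it moves by +4.2 kcal/mol. Among the 309 steps of its class computed alike the median move is +2.7 kcal/mol; between +0.1 kcal/mol and +5.4 kcal/mol lie eight of ten: this step lies inside that span. With the median of the class added, the barrier at B3LYP-D3(BJ)/def2-SVP met the one at ωB97M-V/def2-TZVP within 2.7 kcal/mol in eight of ten or more of the counted steps; the same sum and allowance serve for a next step computed alike. This step's own barriers, 66.4 kcal/mol at B3LYP-D3(BJ)/def2-SVP and 70.6 kcal/mol at ωB97M-V/def2-TZVP, differ by 4.2 kcal/mol; the sum with the median, 69.1 kcal/mol, is 1.5 kcal/mol off, within the allowance. This step is one of the 309 steps counted.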